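A methyl ester group and a trifluoromethyl group sit next to the reacting atoms of `COC(=O)[C@H]1[C@H](C(F)(F)F)[C@H:9]2[CH:8]=[N:1][C@@H:7]1[N:2]=[N:5]2>>COC(=O)[C@H]1[C@H](C(F)(F)F)[CH:9]=[CH:8][N:1]=[CH:7]1.[N:5]#[N:2]`: the ester-bearing ring carbon is bonded to C7, the trifluoromethyl-bearing ring carbon is bonded to C9, and these two substituted carbons are bonded to each other, each with one hydrogen. The step drawn here, read from left to right, is a retro-Diels-Alder loss of dinitrogen from the bicyclic adduct of an azine and an alkene. The reactant is a bicycle whose bridgeheads are C7 and C9, each bearing one hydrogen. Three bridges of two atoms each span them: the substituted carbon pair, the pair C8 and N1 joined by a carbon-nitrogen double bond, and the pair N2 and N5 joined by a nitrogen-nitrogen double bond. Any two of these bridges make up a six-membered ring. C8 bears one hydrogen and is bonded to C9, while N1 is bonded to C7; N2 is bonded to C7, and N5 to C9. Both bridgeheads are stereocentres as drawn, as are the two substituted carbons. Two bonds break, C9-N5 and N2-C7, and these release the nitrogen bridge as dinitrogen, `[N:5]#[N:2]`, in which N5-N2 rises to a triple bond. The other product, `COC(=O)[C@@H]1[CH:7]=[N:1][CH:8]=[CH:9][C@H]1C(F)(F)F`, is a single six-membered ring of five carbons and N1. In it C9-C8 rises to a double bond, C7-N1 rises to a double bond, and N1-C8 drops to a single bond. C7, C8 and C9 each bear one hydrogen and no other substituent, and N1 bears none. Geometries from B3LYP-D3(BJ)/def2-SVP; on them electronic energies in the gas phase, barriers from the reactant at its lowest located minimum. Between M06-2X/def2-TZVP and ωB97M-V/def2-TZVP this step's barrier moves by +1.4 kcal/mol: from 10.0 kcal/mol to 11.4 kcal/mol. Of its class 376 steps are computed alike: for them that move has a median of +1.3 kcal/mol, and eight of ten lie between +1.2 kcal/mol and +1.5 kcal/mol: this step lies inside that span. Take the barrier at M06-2X/def2-TZVP of a next step computed alike and add the median of its class; the barrier at ωB97M-V/def2-TZVP should lie within 0.2 kcal/mol of that: it held in eight of ten or more of these steps. This step's own barriers, 10.0 kcal/mol at M06-2X/def2-TZVP and 11.4 kcal/mol at ωB97M-V/def2-TZVP, differ by 1.4 kcal/mol; once the median is added the distance is 0.1 kcal/mol (the sum: 11.3 kcal/mol): within the allowance. The 376 steps counted do not include this step.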